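`C[C:7]1=[C:2](C=O)[CH2:6][S:4](=O)(=O)[CH2:9]1`

The bonds to keep your eye on are C6-S4 and C9-S4, and you can find both in the reaction as drawn: `C[C:7]1=[C:2](C=O)[CH2:6][S:4](=O)(=O)[CH2:9]1>>C[C:7]([C:2](C=O)=[CH2:6])=[CH2:9].O=[S:4]=O`. As drawn, from left to right, this step is a cheletropic loss of sulfur dioxide from a 3-sulfolene to a diene.

What do you have on the left? You have one molecule, `C[C:7]1=[C:2](C=O)[CH2:6][S:4](=O)(=O)[CH2:9]1`, built on a five-membered ring of C7, C2, C6, S4 and C9. The ring holds one carbon-carbon double bond as drawn, C2-C7. Each of these two carbons carries a substituent: C2 bears the formyl group and C7 bears a methyl group. C2 is also joined to the methylene carbon C6, and C7 to the methylene carbon C9. Those two methylene carbons are the neighbours of S4 in the ring, and S4 itself carries two oxygens, each with a double bond to sulfur.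

What has to happen at sulfur? C6-S4 breaks and C9-S4 breaks, in the same step, and S4 keeps both of its oxygens. What has to happen in the carbon frame? C6-C2 rises to a double bond, C7-C9 rises to a double bond, and C2-C7 drops to a single bond. Do the methyl and formyl groups take part? As drawn, their own bonds stay as they are.

On the right you have two molecules. One is sulfur dioxide, `O=S=O`. The other is the open chain `[CH2:9]=[C:7](C)[C:2](=[CH2:6])C=O`, whose new double bonds end in the methylene carbons C6 and C9.

Both barriers are electronic energies in the gas phase, counted from the reactant at its lowest located minimum, on geometries from B3LYP-D3(BJ)/def2-SVP. 33.5 kcal/mol at M06-2X/def2-TZVP, 35.7 kcal/mol at ωB97M-V/def2-TZVP: this step's barrier moves by +2.2 kcal/mol between the two. Eight of ten of the 477 steps of its class computed alike show a move between +1.7 kcal/mol and +2.7 kcal/mol, with a median of +2.1 kcal/mol: this step lies inside that span. In eight of ten or more of these steps the class's median, added to the barrier at M06-2X/def2-TZVP, gave the barrier at ωB97M-V/def2-TZVP to within 0.6 kcal/mol: on a next step of the class computed alike allow for that much. Tried on this step: 35.6 kcal/mol expected, 35.7 kcal/mol found at ωB97M-V/def2-TZVP: off by 0.1 kcal/mol, inside the allowance.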